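In `C[C:9](=[CH2:4])[N-:3][N+:7]#[C:8]c1ccccc1>>C[C:9]1=[N:3][N:7]=[C:8](c2ccccc2)[CH2:4]1`, the one bond to be made is C8-C4, which joins the two ends of a five-atom chain, and no bond has to be broken outright. The reactant is an open-chain nitrile imine bearing a vinyl group on nitrogen. Its chain runs from the methylene end C4 through C9, N3 and N7 to C8. N3 carries a formal negative charge, N7 carries a formal positive charge, and N7 is triple-bonded to C8. C9 is the vinyl carbon that holds N3; it bears a methyl group and is double-bonded to C4. C8 bears a phenyl group, and C4 bears two hydrogens. In the same step as the ring closure, C9-C4 drops to a single bond, N3-C9 rises to a double bond, and C8-N7 goes from a triple to a double bond. The product is neutral: a ring of five atoms, three carbons and two nitrogens. Its methylene carbon now has a ring carbon on either side.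

Of this reaction's class 34 reactions are computed by us and summarised on a card (the numbers of one class's reactions, counted together); each is, as drawn, a 1,5-electrocyclisation of an N-vinyl nitrile imine; without exception they start from an N-vinyl nitrile imine with phenyl on the nitrile carbon and a group on the vinyl carbon that bears nitrogen. Electronic energies throughout, at ωB97M-V/def2-TZVP//B3LYP-D3(BJ)/def2-SVP in the gas phase; barriers are measured from the minimum at the reactant end of the path. From 11.8 kcal/mol to 14.4 kcal/mol run the middle eight tenths of the card's barriers; the median of all is 13.3 kcal/mol. Tried on its own members, each left out in turn, the median of the others misses the calculated barrier by 0.8 kcal/mol on the mean; 91% of these estimates lie within two kcal/mol. This reaction's own estimate, made without it, is 13.3 kcal/mol. 13.6 kcal/mol is the barrier from this reaction's own calculation. Held against the range that eight in ten of the card's barriers fill, this barrier lies inside it. At 0.3 kcal/mol too low, the estimate's miss is smaller than the card's mean error of 0.8 kcal/mol. At the saddle point, eight of ten of the card's reactions show C8-C4 at 2.39 Å to 2.45 Å; estimate 2.42 Å, calculation 2.41 Å.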